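The 1,3-dioxolan-2-yl member: `c1ccc([C:7]2=[C:8](C3OCCO3)[C:4](=[O:6])[C:5](=[O:3])[O:9]2)cc1>>[O+:3]#[C-:5].c1ccc([C:7](=[O:9])[C:8](C2OCCO2)=[C:4]=[O:6])cc1`

The fluoro member: `F[C:8]1=[C:7](c2ccccc2)[O:9][C:5](=[O:3])[C:4]1=[O:6]>>[O+:3]#[C-:5].F[C:8]([C:7](c1ccccc1)=[O:9])=[C:4]=[O:6]`

The two reactions shown share their class: either one, taken from left to right as drawn, is a loss of carbon monoxide from a furan-2,3-dione to an alpha-oxoketene.

One swap separates the two drawings: C8 carries a 1,3-dioxolan-2-yl group in the 1,3-dioxolan-2-yl member and a fluoro group in the fluoro member. In both, the left-hand side is one molecule built on a five-membered ring. Its ring atoms are O9, C5, C4, C8 and C7, with O3 double-bonded to C5, O6 double-bonded to C4, and a double bond between C7 and C8. The right-hand side is two molecules: carbon monoxide, made of C5 and O3, and the open-chain alpha-oxoketene holding everything else. Gone on the right are O9-C5 and C5-C4, so the ring is gone too. No new pair of atoms is bonded. Three drawn changes remain among the surviving connections within the alpha-oxoketene: O9-C7 rises to a double bond, C4-C8 rises to a double bond, and C8-C7 drops to a single bond. C5-O3 is drawn as a triple bond on the right, with formal charges on C5 and O3.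

The changed group stays on C8 on both sides, so it sits directly on an atom whose bonds change, at the shared end of C4-C8 and C8-C7. In the fluoro member, fluorine is the atom bound to C8; in the 1,3-dioxolan-2-yl member, it is a ring carbon bearing two oxygens. Of the broken bonds, C5-C4 has its end C4 next to C8, and O9-C5 stands further off, with O9 bonded to C7.

Both reaction energies are defined alike: the difference between the separate, relaxed molecules of the two sides, with the left-hand side subtracted; a difference of 1.0 kcal/mol or less is too close to call; above that, the lower reaction energy is the more negative or less positive one; the four reaction energies are electronic energies, computed at B3LYP-D3(BJ)/def2-SVP; the structures of reactants and products were optimised once, in the gas phase, and both media use them. Taken in the gas phase, the reaction energy is 23.4 kcal/mol in the 1,3-dioxolan-2-yl member's case and 31.6 kcal/mol in the fluoro member's, so that the 1,3-dioxolan-2-yl member lies 8.2 kcal/mol lower. For the reaction energy in a conductor-like polarizable continuum model of acetonitrile the calculation returns 23.8 kcal/mol for the 1,3-dioxolan-2-yl member and 33.8 kcal/mol for the fluoro member; the 1,3-dioxolan-2-yl member's reaction energy is the lower of the two, by 10.0 kcal/mol. The difference, the fluoro member's reaction energy less the 1,3-dioxolan-2-yl member's, is itself a reaction energy: that of a formal exchange, the fluoro member's reaction run forwards and the 1,3-dioxolan-2-yl member's run backwards. Putting the conductor-like model of acetonitrile in place of the gas phase shifts the 1,3-dioxolan-2-yl member's reaction energy by +0.4 kcal/mol and the fluoro member's by +2.2 kcal/mol; that takes the difference from +8.2 kcal/mol to +10.0 kcal/mol: a change of 1.8 kcal/mol. From 235 reactions of this class 341 pairs were formed and counted: the median sizes are 1.7 kcal/mol for the shift of a reaction energy and 0.4 kcal/mol for the change of a difference; in eight pairs out of ten the change stays at 1.0 kcal/mol or less; a lower member can be named in the gas phase in 196 pairs: in the conductor-like model of acetonitrile the same member is lower in 185, the other in 1, and the call is too close in 10; this pair is part of that count. Given a further pair from this class, take the difference in the conductor-like model of acetonitrile to be its value in the gas phase: within 1.0 kcal/mol of that value eight times out of ten; the lower member stays the lower in 185 of 196 pairs that can be ranked; the 0.4 kcal/mol of a difference compares with 1.7 kcal/mol for a reaction energy on its own: at least double; agreement between the two settings is counted; the accuracy of the continuum model is a separate matter. The rule, applied to this pair, misses by 1.8 kcal/mol, outside the 1.0 kcal/mol allowed; the ranking is the same both times: the 1,3-dioxolan-2-yl member lies lower in the gas phase and in the conductor-like model of acetonitrile.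

How often such an estimate holds was counted on some computed cases of the class; for further cases it may hold less often.

The gas-phase reaction energies are better taken from ωB97M-V/def2-TZVP, which on the same geometries gives +15.3 kcal/mol for the 1,3-dioxolan-2-yl member and +23.7 kcal/mol for the fluoro member.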